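Here is the step as drawn, and you can read the groups at the reacting atoms straight off it: `CN(C)C(=O)C[CH2:3][N+:6]#[C-:1]>>CN(C)C(=O)C[CH2:3][C:1]#[N:6]`. As drawn, from left to right, this step is a rearrangement of an isocyanide to a nitrile.

What sits on C3? You see a methylene carbon with two hydrogens, bound on one side to a second methylene group, which in turn is bound to the carbonyl carbon of a dimethylamide group. On its other side in the reactant, C3 holds N6 of the isocyano group. N6 bears a formal plus charge and is triple-bonded to C1, the terminal carbon, which bears a formal minus charge. And the product? It is an amide whose chain ends in a cyano group: C3 carries C1, C1 is triple-bonded to N6, and N6 stands at the end of the chain. Neither C1 nor N6 bears a formal charge there. Which bonds change? C3-C1 forms, and C3-N6 breaks.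

Only the level of the energy changes: the geometries are those of B3LYP-D3(BJ)/def2-SVP; all energies are electronic energies in the gas phase; by reaction energy is meant the difference between the reactant and the product, each at its lowest located minimum. From B3LYP-D3(BJ)/def2-SVP to B3LYP-D3(BJ)/def2-TZVP this step's reaction energy goes from -20.1 kcal/mol to -21.6 kcal/mol; that is a shift of -1.5 kcal/mol. Within the class, over 192 counted steps, the shift has its median at -1.6 kcal/mol; -1.7 kcal/mol to -1.3 kcal/mol holds eight of ten; this step is among those counted and lies inside that span. For a further step in this class, take 1.6 kcal/mol off its reaction energy at B3LYP-D3(BJ)/def2-SVP to estimate the one at B3LYP-D3(BJ)/def2-TZVP; the margin is 0.3 kcal/mol (how far the span above reaches from its median); such a margin covers the move from one level to the other and says nothing of the error left at the second. On this step: -20.1 kcal/mol less 1.6 kcal/mol gives -21.7 kcal/mol; at B3LYP-D3(BJ)/def2-TZVP the calculation gives -21.6 kcal/mol; the difference, 0.1 kcal/mol, is inside the margin.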